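Two bonds have to be made in `CC(=O)Oc1cccc([C:3]#[N+:1][S-:8])c1.Br[C:2]#[CH:7]>>CC(=O)Oc1cccc(-[c:3]2[n:1][s:8][c:2](Br)[cH:7]2)c1`: C3-C7 and S8-C2. As drawn, from left to right, this step is a 1,3-dipolar cycloaddition of a nitrile sulfide to an alkyne. The nitrile sulfide is `CC(=O)Oc1cccc([C:3]#[N+:1][S-:8])c1`. In it C3 is triply bonded to N1, N1 bears a formal positive charge, and the terminal atom S8 bears a formal negative charge. C3 also carries a benzene ring, and that ring has an acetoxy group in the meta position relative to C3. The alkyne is `Br[C:2]#[CH:7]`, bromoacetylene: C2 bears the bromine atom, C7 bears the hydrogen atom, and a triple bond joins C7 and C2. The product, `CC(=O)Oc1cccc(-[c:3]2[n:1][s:8][c:2](Br)[cH:7]2)c1`, is one neutral molecule, an isothiazole. Its ring has five members: one sulfur, one nitrogen and three carbons. No connection between two atoms is lost on the product side. On the reactant side C3-N1 and C7-C2 are triple bonds; in the drawn product both are ring bonds. The formal charges on N1 and S8 are gone. The new bond C3-C7 joins the aryl-bearing carbon of the nitrile sulfide to the hydrogen-bearing carbon of the alkyne, and the new bond S8-C2 joins the sulfur atom to the bromine-bearing carbon. In this class two molecules become one; the geometries, the harmonic frequencies and the energies all come from one level, B3LYP-D3(BJ)/def2-SVP in the gas phase; each reaction energy is the difference between the separate, relaxed molecules of the two sides: what the product side has, less what the reactant side has. This step's reaction energy: -85.1 kcal/mol in electronic energy, -81.0 kcal/mol with zero-point energy; the correction is +4.1 kcal/mol. The correction is a change in zero-point energy, the energy that every vibration keeps even at absolute zero: one molecule made from two has more vibrations than the two had together. Leaving the class aside and counting all 22,029 computed steps in which two molecules become one, none larger than 28 non-hydrogen atoms, the corrections centre on a median of +4.5 kcal/mol, with four in five between +3.4 kcal/mol and +5.6 kcal/mol; for a similar step of a class not counted here: add 4.5 kcal/mol to its electronic reaction energy; margin 1.1 kcal/mol. That margin comes from the classes counted, most of them cycloadditions, and holds less often outside them. +4.1 kcal/mol is the median correction of 396 counted steps of this one class; four in five of them lie from +3.6 kcal/mol to +4.8 kcal/mol; this step's own correction lies inside that range. To estimate the reaction energy with zero-point energy of a further step of this class, add 4.1 kcal/mol to its electronic reaction energy and allow 0.7 kcal/mol, as far as that range reaches from the median; what the margin covers is the correction's spread, not the error of a reaction energy. This step by the coarser rule: -80.6 kcal/mol, against -81.0 kcal/mol from the calculation, a gap of 0.4 kcal/mol, inside that rule's margin of 1.1 kcal/mol. The class's rule on this step: -85.1 kcal/mol plus 4.1 kcal/mol gives -81.0 kcal/mol, which is the computed value to the tenth; on this step the class's rule is the closer of the two.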